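Start with what you can read off the drawing, the groups on and next to the reacting atoms: `CC(=O)[C:2]#[N+:3][O-:6].CO[C:1]#[CH:9]>>CO[c:1]1[c:2](C(C)=O)[n:3][o:6][cH:9]1`. The step drawn here, read from left to right, is a 1,3-dipolar cycloaddition of a nitrile oxide to an alkyne.

What do you have on the left? The first molecule is `CC(=O)[C:2]#[N+:3][O-:6]`, a nitrile oxide whose carbon, C2, carries an acetyl group; N3 stands between C2 and O6, with a formal plus charge on N3 and a formal minus charge on O6. The second is `[CH:9]#[C:1]OC`, an alkyne whose C1 carries a methoxy group through its oxygen and whose C9 carries one hydrogen. And on the right? `CO[c:1]1[cH:9][o:6][n:3][c:2]1C(C)=O` is a single molecule with a five-membered ring of C1, C2, N3, O6 and C9, and it has no formal charges as drawn. Which bonds are new? C2-C1 forms, joining the carbon with the acetyl group to the carbon with the methoxy group, and O6-C9 forms, joining the oxygen to the carbon with the hydrogen. Which are gone? The drawing parts no two bonded atoms; C2-N3 and C1-C9, triple on the left, are ring bonds on the right.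

Both levels are run on one set of geometries, from B3LYP-D3(BJ)/def2-SVP; each reaction energy is taken between the separate, relaxed molecules of the two sides; the comparison is of electronic energies in the gas phase. The reaction energy of this step is -79.8 kcal/mol at B3LYP/def2-SVP, -85.3 kcal/mol at B3LYP-D3(BJ)/def2-SVP: the reaction energy shifts by -5.5 kcal/mol. Within the class, over 231 counted steps, the shift has its median at -7.0 kcal/mol; -8.5 kcal/mol to -5.4 kcal/mol holds eight of ten; this step is among those counted and lies inside that span. Given a further step of the class, the class's rule gives its reaction energy at B3LYP-D3(BJ)/def2-SVP as the one at B3LYP/def2-SVP less 7.0 kcal/mol, give or take 1.6 kcal/mol, as far as that span reaches from the median; the margin is on the shift between the two levels alone, not on how accurate either level is. This step by the rule: -79.8 kcal/mol less 7.0 kcal/mol comes to -86.8 kcal/mol; the calculation at B3LYP-D3(BJ)/def2-SVP has -85.3 kcal/mol; the difference, 1.5 kcal/mol, is inside the margin.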